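`C=N[C:4](=O)[CH2:1][CH3:3]`

The bonds of this step change in a ring of four atoms at the saddle point, made up of C4, C1, C3 and H3. As drawn, the reaction is `C=N[C:4](=O)[CH2:1][CH3:3]>>[CH2:3]=[CH2:1].C=N[CH:4]=O`. The steps classed with this one are steps that start from one molecule, taken from two public data sets and computed anew; they share one pattern of bonds with it: a carbon-hydrogen bond forms, a carbon-carbon bond breaks, a carbon-hydrogen bond breaks and a carbon-carbon single bond becomes a double bond. Of a structure only the changing bonds, and which of them have an atom in common, decide on membership; 10 non-hydrogen atoms is the largest member's size.

The reactant is one open-chain molecule, and the reacting atoms lie at its ethyl end. C4 is a carbonyl carbon. It carries an oxygen by a double bond and a nitrogen by a single bond, and that nitrogen is joined by a double bond to a methylene end. The third bond from C4 goes to C1, and C4 bears no hydrogen in the reactant. C1 is the methylene carbon of the ethyl group, with two hydrogens of its own and bonds to C3 and C4. C3 is the methyl carbon at the end of the chain, and H3 is one of its three hydrogens.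

C1-C4 breaks, which takes the ethyl group off the carbonyl carbon. C3-H3 breaks and C4-H3 forms, which hands H3 from the methyl carbon to C4. C1-C3 rises to a double bond. One molecule gives two: ethene, `[CH2:3]=[CH2:1]`, whose carbons C1 and C3 bear two hydrogens each, and `C=N[CH:4]=O`, where C4 is now a formyl carbon bearing the former H3.

Both barriers count from the minimum at the reactant end of the path, at B3LYP-D3(BJ)/def2-SVP, with geometries and harmonic frequencies of that level, as an ideal gas at 298.15 K and 1 atm; in this class one molecule passes through the saddle point. The Gibbs free energy of activation is the electronic barrier plus the changes in zero-point energy and thermal enthalpy, plus the entropy term, which is minus the temperature times the change in entropy. In electronic energy the barrier is 96.0 kcal/mol, in free energy 93.0 kcal/mol: this step's correction comes to -3.0 kcal/mol. 270 steps of the class are counted: their median correction is -3.1 kcal/mol, and four of five run from -6.1 kcal/mol to -2.0 kcal/mol; this step's correction lies inside that range. On a further step of the class take 3.1 kcal/mol off the electronic barrier and keep a margin of 3.0 kcal/mol: that held in at least four of five counted steps. What the median correction gives here, 92.9 kcal/mol, misses the computed 93.0 kcal/mol by 0.1 kcal/mol: inside the margin.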